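Notes to self on `COC/[CH:2]=[CH:5]/[CH:9]=[CH2:7].N#C/[CH:6]=[CH:3]/Cl>>COC[C@@H:2]1[CH:5]=[CH:9][CH2:7][C@H:3](Cl)[C@H:6]1C#N`. Start with what sits where. In the diene `[CH2:7]=[CH:9]/[CH:5]=[CH:2]/COC`, C2 carries the methoxymethyl group and C7 is a plain methylene end, with C5 and C9 in between. In the dienophile `N#C/[CH:6]=[CH:3]/Cl`, C6 bears the cyano group and C3 bears the chlorine. To reach `COC[C@@H:2]1[CH:5]=[CH:9][CH2:7][C@H:3](Cl)[C@H:6]1C#N`, C7-C3 forms and C2-C6 forms. C9-C5 rises to a double bond, while C7-C9, C5-C2 and C3-C6 each drop to a single bond. The reacting atoms make a ring of six at the transition state, and this is the exo path.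

Before any numbers, the estimate from structures alone. The forecaster reasoned that the cyano group, helped by the chlorine, should make the alkene a good match for the diene. It reasoned that uneven formation of the two new bonds should take something off the barrier. Trading two pi bonds for two sigma bonds was expected to release a lot of energy, and the forecaster thought that three substituents on neighbouring ring carbons should trim that release.

Now the convention: what follows is electronic energy at ωB97M-V/def2-TZVP on geometries from B3LYP-D3(BJ)/def2-SVP in the gas phase wherever nothing else is named, with each barrier counted from the separated molecules. For this saddle point the calculation gives a barrier in electronic energy above the separated molecules at ωB97M-V/def2-TZVP//B3LYP-D3(BJ)/def2-SVP in the gas phase that comes to 17.4 kcal/mol. On the height of the climb, the blind forecast of 19.0 kcal/mol for the barrier in electronic energy above the separated molecules at ωB97M-V/def2-TZVP//B3LYP-D3(BJ)/def2-SVP in the gas phase was 1.6 kcal/mol too high, which counts as a hit. The two sides of the reaction are separated by a reaction energy in electronic energy between the separate, relaxed molecules of the two sides at ωB97M-V/def2-TZVP//B3LYP-D3(BJ)/def2-SVP in the gas phase that comes to -48.4 kcal/mol. The blind forecast of -36.0 kcal/mol for the reaction energy in electronic energy between the separate, relaxed molecules of the two sides at ωB97M-V/def2-TZVP//B3LYP-D3(BJ)/def2-SVP in the gas phase was 12.4 kcal/mol too high.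

Next question: from where do I count? The two partners can form a complex, and starting there the same saddle point has a barrier in electronic energy above the complex of the two partners at ωB97M-V/def2-TZVP//B3LYP-D3(BJ)/def2-SVP in the gas phase that comes to 21.5 kcal/mol. At the geometry's own level, counted from the complex of the two partners the barrier in electronic energy at B3LYP-D3(BJ)/def2-SVP in the gas phase is 5.9 kcal/mol higher than counted from the separated molecules. One caution: in a basis of this size each partner borrows the other's basis functions once the two are close, which lowers the complex and the transition state by a few kcal/mol against the separated molecules (basis-set superposition).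

Then the method, geometries untouched: with the saddle point and the minima on both sides kept as optimised at B3LYP-D3(BJ)/def2-SVP, the barrier in electronic energy above the separated molecules in the gas phase comes to 10.9 kcal/mol at B3LYP-D3(BJ)/def2-SVP, 14.7 kcal/mol at B3LYP-D3(BJ)/def2-TZVP, 16.9 kcal/mol at M06-2X/def2-TZVP and 17.4 kcal/mol at ωB97M-V/def2-TZVP. Written as shifts for quick reference, set against B3LYP-D3(BJ)/def2-SVP, B3LYP-D3(BJ)/def2-TZVP//B3LYP-D3(BJ)/def2-SVP raises the barrier, counted from the separated molecules, by 3.7 kcal/mol, both in electronic energy in the gas phase. For the other functional, set against B3LYP-D3(BJ)/def2-SVP, M06-2X/def2-TZVP//B3LYP-D3(BJ)/def2-SVP raises the barrier, counted from the separated molecules, by 6.0 kcal/mol, both in electronic energy in the gas phase.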